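The bonds to be made in `Br[C:1](=[CH2:5])[CH:6]=[O:2].C1[CH:7]=[CH:4]1>>Br[C:1]1=[CH:6][O:2][C@@H:4]2C[C@@H:7]2[CH2:5]1` are C5-C7 and O2-C4. No bond has to be broken outright: what is given up lies in three double bonds, C5-C1, C6-O2 and C7-C4, each of which drops to a single bond, while C1-C6 rises to a double bond. Read along its chain, `[CH2:5]=[C:1](Br)[CH:6]=[O:2]` has four atoms in a row: the methylene end C5, the bromine-bearing C1, the aldehyde carbon C6 and the oxygen O2. The bromine stands on C1 and stays there. The partner `[CH:4]1=[CH:7]C1` brings a three-membered ring whose double bond joins C7 and C4; the third ring atom, a methylene carbon, carries no label and keeps both its ring bonds. The two ends of the chain are the atoms that take up the ring carbons: C5 joins C7, and O2 joins C4. In `Br[C:1]1=[CH:6][O:2][C@@H:4]2C[C@@H:7]2[CH2:5]1` the atoms O2, C4, C7, C5, C1 and C6 stand in that order in a six-membered ring, and the three-membered ring remains, sharing with it the bond between C4 and C7. The one double bond left in the product is C1-C6, so O2 is attached to one of its carbons and the bromine to the other. Three double bonds stand on the left of the arrow and one on the right, and the two new single bonds make up the difference. At the saddle point the reacting atoms form a ring of six atoms, and the shape is exo. How high does that saddle point stand?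

Each number in a solvent rests on single points at the gas-phase geometries, in electronic energy at B3LYP-D3(BJ)/def2-SVP, and is set against the gas phase; the barrier is counted from the complex of the two partners; up to 0.5 kcal/mol counts as about the same. The calculation gives this step a barrier of 12.9 kcal/mol in the gas phase. In the conductor-like model acetonitrile raises the barrier by 0.1 kcal/mol and toluene leaves it unchanged to the tenth of a kcal/mol: both count as about the same as in the gas phase. In SMD acetonitrile leaves the barrier unchanged to the tenth of a kcal/mol and toluene raises it by 0.1 kcal/mol: both count as about the same as in the gas phase. Which of the two continuum models is used, the conductor-like one or SMD, moves the barrier by no more than 0.5 kcal/mol for either solvent. Of the two new bonds, C5-C7 joins carbon to carbon and O2-C4 joins oxygen to carbon. The charges are IAO charges. The labelled atoms as drawn are C1, C4, C5, C6, C7 and O2, the six atoms of the new ring: at them C5-C7 and O2-C4 form, C1-C6 rises to a double bond, and C5-C1, C6-O2 and C7-C4 each drop to a single bond. The labelled atoms bear 0.11 e less charge, whatever its sign, at the transition state than at the reactant end of the path. In every 100 steps computed alike whose labelled atoms bear over 0.10 e less charge, signs aside, at the transition state, acetonitrile in the conductor-like model lowers the barrier in 31, raises it in 33 and leaves it about the same in 36: this step belongs to the 36 with about the same barrier; in SMD acetonitrile leaves this step's barrier about the same.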